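In `C[Si](C)(C)[C:3]#[N+:1][O-:8]` the carbon C3 bears a trimethylsilyl group and is tied to N1, which carries a positive formal charge beside the negative oxygen O8. In `O=C[C:7](Cl)=[CH2:2]` the carbon C7 holds both a chlorine atom and a formyl group, while C2 is a plain methylene end.

Which bonds must change to reach `C[Si](C)(C)[C:3]1=[N:1][O:8][CH2:2][C@:7]1(Cl)C=O`? C3-C7 forms and O8-C2 forms, so a ring of five atoms closes in the product. C7-C2 drops to a single bond, and C3-N1 drops from a triple to a double bond. The chlorine and the formyl group end up on the ring carbon next to the silyl-bearing one. At the saddle point the reacting atoms form a ring of five atoms, and the formyl group is turned s-trans to the reacting C7-C2 double bond.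

How high is the barrier, and what has to be named before that question has one answer? A convention comes before any value: unless something else is named, an energy here is an electronic energy at ωB97M-V/def2-TZVP on geometries from B3LYP-D3(BJ)/def2-SVP in the gas phase, and a barrier is counted from the separated molecules.

What is the climb under that convention? The computed saddle point stands at a barrier of 14.2 kcal/mol in electronic energy above the separated molecules at ωB97M-V/def2-TZVP//B3LYP-D3(BJ)/def2-SVP in the gas phase.

From where else can the count begin? The two partners can meet in a complex on the way to the saddle point, and for that start the calculation gives a barrier of 22.1 kcal/mol in electronic energy above the complex of the two partners at ωB97M-V/def2-TZVP//B3LYP-D3(BJ)/def2-SVP in the gas phase.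

How far apart do the two zeros lie at the level of the geometries themselves? There, counted from the complex of the two partners the barrier in electronic energy at B3LYP-D3(BJ)/def2-SVP in the gas phase is 11.2 kcal/mol higher than counted from the separated molecules. Keep basis-set superposition in mind: with a double-zeta basis, partners that sit close use each other's basis functions, so the complex and the saddle point both come out a few kcal/mol too low relative to the separated molecules.

What do the other levels make of the same geometries? In the calculation, keeping the structures of the saddle point and of the minima on both sides as B3LYP-D3(BJ)/def2-SVP gave them, the barrier in electronic energy above the separated molecules in the gas phase is 9.6 kcal/mol at B3LYP-D3(BJ)/def2-SVP, 13.3 kcal/mol at B3LYP-D3(BJ)/def2-TZVP, 15.4 kcal/mol at ωB97X-D/6-311+G(d,p), 18.1 kcal/mol at ωB97X-D/def2-TZVP and 14.2 kcal/mol at ωB97M-V/def2-TZVP.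

How does each stand against the geometry's own level? With the functional kept, going from B3LYP-D3(BJ)/def2-SVP to B3LYP-D3(BJ)/def2-TZVP//B3LYP-D3(BJ)/def2-SVP, in electronic energy in the gas phase, raises the barrier, counted from the separated molecules, by 3.7 kcal/mol. With another functional, going from B3LYP-D3(BJ)/def2-SVP to ωB97X-D/6-311+G(d,p)//B3LYP-D3(BJ)/def2-SVP, in electronic energy in the gas phase, raises the barrier, counted from the separated molecules, by 5.8 kcal/mol, and going from B3LYP-D3(BJ)/def2-SVP to ωB97X-D/def2-TZVP//B3LYP-D3(BJ)/def2-SVP, in electronic energy in the gas phase, raises the barrier, counted from the separated molecules, by 8.5 kcal/mol.

What does a surrounding medium do to the count? For toluene, going from the gas phase to a conductor-like polarizable continuum model of toluene at B3LYP-D3(BJ)/def2-SVP, in electronic energy, moves the barrier, counted from the separated molecules, by 0.5 kcal/mol, which counts as about the same, and going from the gas phase to the SMD (solvation model based on density) continuum model of toluene at B3LYP-D3(BJ)/def2-SVP, in electronic energy, moves the barrier, counted from the separated molecules, by 0.6 kcal/mol, which counts as about the same. For acetonitrile, going from the gas phase to a conductor-like polarizable continuum model of acetonitrile at B3LYP-D3(BJ)/def2-SVP, in electronic energy, moves the barrier, counted from the separated molecules, by 0.8 kcal/mol, which counts as about the same, and going from the gas phase to the SMD (solvation model based on density) continuum model of acetonitrile at B3LYP-D3(BJ)/def2-SVP, in electronic energy, moves the barrier, counted from the separated molecules, by 0.1 kcal/mol, which counts as about the same.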